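What could the forecaster see, and what not? It saw the two drawn structures, the bonds that change, the level and the medium. It saw no number of the calculation. The reactant is `C=[C:8]=[C:9](O)[C:4](O)(O)[O:6]C` and the product is `C=[C:8]([O:6]C)[C:9](O)=[C:4](O)O`.

What do the structures say by themselves? In the reactant C4 bears two hydroxyl groups, the methoxy oxygen O6 and the carbon C9. C9 bears a hydroxyl group and is doubly bonded to C8, the middle carbon of the allene. Between the two drawings C4-O6 breaks and C8-O6 forms. C4-C9 rises to a double bond and C9-C8 drops to a single bond. The four reacting atoms C4, C9, C8 and O6 make up a ring at the transition state.

How did the forecaster come to its barrier? The forecaster reasoned that the two hydroxyl oxygens on C4 would support a positive centre there as the methoxy group departs. It pictured O6 with partial negative charge above C8. It thought that a shift over four centres would suffer from poor orbital overlap and from separating charge in the gas phase. The help from the hydroxyl groups should, in the forecaster's view, keep the barrier under that of an unassisted alkoxy shift.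

How did it place the transition state? The forecaster expected an energy release that would pull the saddle point toward the reactant side. It argued that the new carbon-oxygen bond would have to be built before the old one is gone. From these two pulls the forecaster concluded that the transition state would be central. It expected the breaking bond to be somewhat shorter than the forming one.

What does the saddle point look like in the calculation? The calculation gives lengths of 2.03 Å for C4-O6 and 1.97 Å for C8-O6 at the transition state. The forecast that the breaking bond would be shorter than the forming one does not hold. For what comes next, the charges are IAO charges and the bond orders are of Wiberg's kind, in the IAO basis, at B3LYP-D3(BJ)/def2-SVP on the data set's geometries. The two partial bonds to oxygen show a C4-O6 bond order of 0.34 at the transition state and a C8-O6 bond order of 0.40. The carbon frame shows a C4-C9 bond order of 1.11 and a C9-C8 bond order of 1.48. On how far each has come: C4-O6 has made 64% of its change in bond order, and C8-O6 has made 39% of its change in bond order. On the pair: the two forming and breaking bonds have made 52% of their change in bond order on average.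

Where does the charge sit? The calculation gives 0.53 e on C4, -0.51 e on O6 and 0.17 e on C8.

How high is the barrier? For the energies, the level is B3LYP-D3/TZVP in the gas phase and the energies are given in electronic energy, unless something else is named; a barrier is counted from the reactant as the data set optimised it on its own. The RGD1 data set reports no path followed from this saddle point at a DFT level; it assigned the saddle point to this reaction with a trained classifier; the energies, at B3LYP-D3/TZVP, are the set's own, and the bond orders and charges are ours, at B3LYP-D3(BJ)/def2-SVP on the set's geometries. The data set lists this step in the opposite direction: the side told here as the reactant is the one that it lists as the product, and the barrier told here is counted from the data set's own energies of the saddle point and of that side. The calculation gives a barrier in electronic energy at B3LYP-D3/TZVP in the gas phase (above the reactant as the data set optimised it on its own) that comes to 55.4 kcal/mol. For the two sides it gives a reaction energy in electronic energy at B3LYP-D3/TZVP in the gas phase (between the molecules of the two sides, each as the data set optimised it on its own) that comes to -16.9 kcal/mol. The way back has a reverse barrier in electronic energy at B3LYP-D3/TZVP in the gas phase (above the product as the data set optimised it on its own) that comes to 72.3 kcal/mol.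

What became of each item? On the barrier: the blind forecast of 39.0 kcal/mol for the barrier in electronic energy at B3LYP-D3/TZVP in the gas phase (above the reactant as the data set optimised it on its own) lies 16.4 kcal/mol under the calculated value. On the place of the saddle point: the blind forecast that the transition state would be central holds: the saddle point is central. On the breaking bond: the blind forecast of 2.05 Å for C4-O6 at the transition state is 0.02 Å longer than the calculated value and counts as a hit. On the forming bond: the forecast of 2.15 Å for C8-O6 is 0.18 Å longer than the calculated value.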